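In the starting material `c1c[c:3]([N:7]=[N+:5]=[N-:4])[n:8]cc1C1CCC1`, C3 is a carbon of a pyridine ring, and it carries the azide group through N7. Right beside C3 in the ring stands N8, the pyridine nitrogen. The other ring neighbour of C3 is a carbon bearing one hydrogen, and the other ring neighbour of N8 is also a carbon bearing one hydrogen. The azide group is a chain of three nitrogens running N7, N5, N4. N5 is drawn with a positive formal charge and N4 with a negative one, and N4 is the free end of the chain. The pyridine ring has one further substituent, a cyclobutyl group, joined through one of its own ring carbons. It stands on the ring carbon para to C3, and a single ring carbon separates it from N8. Neither C3 nor N8 carries this group.

The whole change happens within one molecule: the new bond N8-N4 forms, joining the free end of the azide chain to the pyridine nitrogen. As drawn, no bond breaks, and every atom of the starting material is still there in the product. C3-N7 and N5-N4 stay in place and become bonds of the new ring. The product is `c1c[c:3]2[n:7][n:5][n:4][n:8]2cc1C1CCC1`, drawn with no formal charges. It has a five-membered ring, made of four nitrogens and one carbon, fused to a six-membered ring. Going round the new ring, the atoms are C3, N7, N5, N4 and N8. C3 and N8 now belong to both rings, and the bond between them is the shared edge. The cyclobutyl group is unchanged and stays on its carbon of the six-membered ring, para to C3, with a single ring carbon between it and N8.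

A card of this reaction's class is counted over 53 reactions that we have computed ourselves, each with a path that joins its two ends; each is, as drawn, an azide-tetrazole ring closure; all of them start from a 2-azidopyridine with a group at position 5. The level is ωB97M-V/def2-TZVP//B3LYP-D3(BJ)/def2-SVP in the gas phase, the energies are electronic, and a barrier counts from the minimum at the reactant end of the path. On the card the middle eight tenths of the barriers run from 19.9 kcal/mol to 20.5 kcal/mol, around a median of 20.2 kcal/mol. How far such an estimate carries, the members show: left out in turn and given the median of the others, they are missed by 0.2 kcal/mol on the mean; for 100% of them the estimate lies within two kcal/mol. Made without this reaction, the estimate is 20.2 kcal/mol. The calculation gives a barrier of 19.9 kcal/mol. This barrier lies at the lower edge of the span in which eight of ten of the card's barriers lie. The estimate missed by 0.3 kcal/mol, too high; that is about as large as the card's mean error of 0.2 kcal/mol. At the saddle point, N8-N4: between 1.97 Å and 1.98 Å in eight of ten of the card's reactions, 1.98 Å by the card's estimate, 1.98 Å in the calculation. Judged by how far the bond changes have come, the transition state is early.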